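In the reactant `COC([CH2:6][C:4](C)(C)[S@:8](C)=[O:9])OC`, the tertiary carbon C4 bears two methyl groups and the sulfur S8 of a methyl sulfoxide group, whose oxygen is O9. The neighbouring methylene carbon C6 bears the hydrogen H6 and joins C4 to an acetal carbon with two methoxy groups. The step as drawn is `COC(OC)[CH2:6][C:4](C)(C)[S@:8](C)=[O:9]>>COC(OC)[CH:6]=[C:4](C)C.C[S:8][OH:9]`. The step drawn here, read from left to right, is a sulfoxide syn elimination. One molecule stands on the left and two on the right. One product, `COC([CH:6]=[C:4](C)C)OC`, is an alkene acetal, and C6-C4, a single bond in the reactant, is drawn there as a double bond. The other product, `C[S:8][OH:9]`, is methanesulfenic acid, in which S8 carries a hydroxyl group made up of O9 and the former H6, and S8-O9, a double bond in the reactant, is drawn as a single bond. The new bond on the product side is H6-O9. The bonds that are gone are H6-C6 and C4-S8. The hydrogen and the sulfur that are lost from the carbon chain sit on adjacent carbons, and the oxygen that receives the hydrogen belongs to the same sulfoxide group as that sulfur. S8 is drawn with a defined configuration in the reactant, and neither product contains a stereocentre. The two reaction energies told here are taken between the separate, relaxed molecules of the two sides, as the product side's energy less the reactant side's; the class is one in which one molecule becomes two; the level is B3LYP-D3(BJ)/def2-SVP in the gas phase, for geometries and harmonic frequencies too. A correction of -3.2 kcal/mol leads from this step's reaction energy of 12.8 kcal/mol in electronic energy to 9.6 kcal/mol with zero-point energy. Every vibration keeps some energy even at absolute zero, its zero-point energy; one molecule ends as two, so some vibrations have turned into free motion, and the product side holds less zero-point energy. Over 8,144 computed steps of every class in which one molecule becomes two (up to 24 non-hydrogen atoms), the correction has a median of -3.8 kcal/mol, and four in five lie between -5.0 kcal/mol and -2.4 kcal/mol; where no class is known, take 3.8 kcal/mol off the electronic reaction energy and keep a margin of 1.4 kcal/mol. Narrowed to this class (93 counted steps) the median correction is -2.9 kcal/mol and four in five fall between -3.2 kcal/mol and -2.5 kcal/mol; this step lies at the lower end of that range. Knowing the class sharpens the estimate: take 2.9 kcal/mol off the electronic reaction energy of a further step to reach the one with zero-point energy, margin 0.4 kcal/mol, as far as that range reaches from the median; a margin here is on the correction alone, not on the reaction energy's own accuracy. For this step the count of molecules alone leads to 9.0 kcal/mol, the calculation to 9.6 kcal/mol: a gap of 0.6 kcal/mol, inside the count's margin of 1.4 kcal/mol. By the class's median, 12.8 kcal/mol less 2.9 kcal/mol, the estimate for this step is 9.9 kcal/mol: a gap of 0.3 kcal/mol to the computed 9.6 kcal/mol, inside the class's margin of 0.4 kcal/mol; on this step the class's rule is the closer of the two.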